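`C[C:5](=[CH2:2])[CH-:7][N+:3]#[C:4]c1ccncc1`

The bonds to be made and broken, labelled from C2 to C4, stand in this drawing: `C[C:5](=[CH2:2])[CH-:7][N+:3]#[C:4]c1ccncc1>>C[C:5]1=[CH:7][N:3]=[C:4](c2ccncc2)[CH2:2]1`. The step drawn here, read from left to right, is a 1,5-electrocyclisation of a C-vinyl nitrile ylide. On the left is an open-chain molecule that carries a pair of formal charges: C7 has one hydrogen and a formal negative charge, and N3 has a formal positive charge. N3 is triply bonded to C4, and C4 carries a pyridyl group, attached through the ring carbon opposite the pyridine nitrogen. C7 is singly bonded to C5, which bears a methyl group and is doubly bonded to C2, a methylene end. On the right is a neutral molecule with a five-membered ring made up of C2, C5, C7, N3 and C4, with N3 as its one ring nitrogen. The new bond is C4-C2, a single bond that joins the two ends of the chain. No pair of bonded atoms comes apart, and both sides hold the same atoms. C5-C2 drops to a single bond. C7-C5 rises to a double bond. C4-N3 goes from a triple bond to a double bond. The formal charges on C7 and N3 are gone on the product side. C2 is the ring's one carbon with four single bonds. Each reaction energy is the difference between the reactant and the product, each at its lowest located minimum: what the product side has, less what the reactant side has; geometries, harmonic frequencies and energies are all computed at B3LYP-D3(BJ)/def2-SVP in the gas phase; throughout this class one molecule becomes another. This step's reaction energy is -43.3 kcal/mol in electronic energy and -41.4 kcal/mol with zero-point energy: a correction of +1.9 kcal/mol. The correction is a change in zero-point energy, the energy that every vibration keeps even at absolute zero: no molecule is gained or lost here, so the correction reflects stiffer or softer vibrations, not more or fewer of them. Over all 14,077 computed steps in which one molecule becomes another, whatever their class, none larger than 26 non-hydrogen atoms, 0.0 kcal/mol is the median correction, and from -0.9 kcal/mol to +1.8 kcal/mol lie four in five; for any such step of a class not counted here the electronic reaction energy stands as the estimate; margin 1.8 kcal/mol. Counting this class alone, 99 steps give a median correction of +1.9 kcal/mol, four in five between +1.6 kcal/mol and +2.1 kcal/mol; the step told here stands inside that range. The finer rule puts the reaction energy with zero-point energy of a further step of the class at its electronic reaction energy plus 1.9 kcal/mol, margin 0.3 kcal/mol, as far as that range reaches from the median; the margins told here describe the correction's spread, not the reaction energy's accuracy. This step by the coarser rule: -43.3 kcal/mol unchanged, against -41.4 kcal/mol from the calculation, a gap of 1.9 kcal/mol, outside that rule's margin of 1.8 kcal/mol. The class's rule on this step: -43.3 kcal/mol plus 1.9 kcal/mol gives -41.4 kcal/mol, which is the computed value to the tenth; here the class's rule comes nearer. B3LYP-D3(BJ)/def2-SVP puts this step's electronic reaction energy too high: on the same geometries ωB97M-V/def2-TZVP gives -51.6 kcal/mol.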